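`C=C[N:8]([NH2:1])[C:2](C)(C)[OH:5]`

Student: If a paper quotes a barrier for this loss of a molecule of water, how much does that figure depend on the level at which it was obtained?

Tutor: Begin with the ring of atoms in which the bonds change. At the saddle point the reacting atoms N1, H1, O5, C2 and N8 form a ring of five atoms. Read it off the labelled reactant `C=C[N:8]([NH2:1])[C:2](C)(C)[OH:5]`. N8 carries three things: a vinyl group, the amino nitrogen N1 with its hydrogen H1, and the carbon C2, which holds two methyl groups and the hydroxyl oxygen O5. In the step, N1-H1 breaks, O5-H1 forms and C2-O5 breaks. The oxygen leaves with both hydrogens as `O`, and what remains is `[H]/[N:1]=[N+:8](\C=C)[C-:2](C)C`, drawn with a positive formal charge on N8 and a negative one on C2.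

Three structures matter for the energies: the saddle point and the minimum on each side of it. All three were optimised at B3LYP-D3(BJ)/def2-SVP, and every other level is a single point on those geometries. Before any figure, the convention: what follows is electronic energy at B3LYP-D3(BJ)/def2-SVP in the gas phase wherever nothing else is named, with each barrier counted from the minimum at the reactant end of the path.

How high is the climb from the reactant, and what do the three levels make of it? The calculation gives the answer level by level: on the geometries optimised at B3LYP-D3(BJ)/def2-SVP, the saddle point's and those of the minima on both sides, the barrier in electronic energy above the minimum at the reactant end of the path in the gas phase comes to 44.5 kcal/mol at B3LYP-D3(BJ)/def2-SVP, 45.6 kcal/mol at B3LYP/def2-SVP and 44.8 kcal/mol at ωB97M-V/def2-TZVP.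

Two of these levels differ only in the dispersion term. What does that term do here? According to the calculation, at B3LYP-D3(BJ)/def2-SVP, in electronic energy, the D3(BJ) dispersion term lowers the barrier, counted from the minimum at the reactant end of the path, by 1.1 kcal/mol.

What does the change to the remaining level bring? The calculation finds that going from B3LYP-D3(BJ)/def2-SVP to ωB97M-V/def2-TZVP//B3LYP-D3(BJ)/def2-SVP, in electronic energy in the gas phase, moves the barrier, counted from the minimum at the reactant end of the path, by 0.3 kcal/mol, which counts as about the same.

Where does the product side lie? At the geometry's own level the calculation gives a reaction energy in electronic energy between the minima at the two ends of the path at B3LYP-D3(BJ)/def2-SVP in the gas phase that comes to 22.3 kcal/mol. With the dispersion term left out, it gives a reaction energy in electronic energy between the minima at the two ends of the path at B3LYP/def2-SVP//B3LYP-D3(BJ)/def2-SVP in the gas phase that comes to 21.9 kcal/mol. For the third level, the calculation gives a reaction energy in electronic energy between the minima at the two ends of the path at ωB97M-V/def2-TZVP//B3LYP-D3(BJ)/def2-SVP in the gas phase that comes to 24.1 kcal/mol.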